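What can be read off the drawings before any energy is known? In the diene `[CH2:8]=[CH:2][C:7](=[CH2:4])OC` a methoxy group sits on C7, an inner carbon, and the open ends are C4 and C8. In the lactone `O=C1[CH:9]=[CH:3]CO1` the reacting double bond lies inside a five-membered ring: C9 stands next to the carbonyl carbon, C3 next to the ring methylene group. The bonds C8-C3 and C4-C9 form, and the product is `COC1=CC[C@H]2COC(=O)[C@H]2C1`. At the exo saddle point the reacting atoms make a ring of six atoms.

The forecaster reasoned that the methoxy group pushes electrons into the diene and that the carbonyl group pulls them out of the lactone's double bond. That pairing should make the barrier lower than for an unsubstituted pair. It reasoned that joining C4 to C9 aligns the orbital coefficients less well than the other orientation would, which should cost some energy. For the reaction energy the forecaster expected a strongly negative value from trading two pi bonds for two sigma bonds. It expected part of this to be offset by the lost conjugation with the carbonyl group.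

Which number is meant by the barrier? A convention has to come before any value: barriers are counted from the separated molecules; unless something else is named they are given in electronic energy, in the gas phase, at ωB97M-V/def2-TZVP//B3LYP-D3(BJ)/def2-SVP. With that settled, the saddle point presents a 23.0 kcal/mol barrier in electronic energy above the separated molecules at ωB97M-V/def2-TZVP//B3LYP-D3(BJ)/def2-SVP in the gas phase. The blind forecast of 18.0 kcal/mol for the barrier in electronic energy above the separated molecules at ωB97M-V/def2-TZVP//B3LYP-D3(BJ)/def2-SVP in the gas phase was 5.0 kcal/mol too low. On the energy of the whole step, the blind forecast of -38.0 kcal/mol for the reaction energy in electronic energy between the separate, relaxed molecules of the two sides at ωB97M-V/def2-TZVP//B3LYP-D3(BJ)/def2-SVP in the gas phase was 5.9 kcal/mol too high.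

What does the kind of energy do to this number? For the zero-point term, going from electronic energy to electronic energy with zero-point energy at B3LYP-D3(BJ)/def2-SVP in the gas phase raises the barrier, counted from the separated molecules, by 1.7 kcal/mol. The enthalpy of activation is the difference in enthalpy between the saddle point and the starting point of the count. Here going from electronic energy to enthalpy at B3LYP-D3(BJ)/def2-SVP in the gas phase moves the barrier, counted from the separated molecules, by 0.9 kcal/mol, which counts as about the same. The free-energy count yields a 37.7 kcal/mol barrier in free energy (harmonic, 1 atm) above the separated molecules at ωB97M-V/def2-TZVP//B3LYP-D3(BJ)/def2-SVP in the gas phase. With the low modes treated differently the calculation has a 38.2 kcal/mol barrier in free energy (low modes after Grimme, 1 atm) above the separated molecules at ωB97M-V/def2-TZVP//B3LYP-D3(BJ)/def2-SVP in the gas phase, and at the other standard state a 36.3 kcal/mol barrier in free energy (low modes after Grimme, 1 M) above the separated molecules at ωB97M-V/def2-TZVP//B3LYP-D3(BJ)/def2-SVP in the gas phase.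

From where else can one count? The two partners form a complex, and from it the climb is a 27.0 kcal/mol barrier in electronic energy above the complex of the two partners at ωB97M-V/def2-TZVP//B3LYP-D3(BJ)/def2-SVP in the gas phase.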